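`CC(=O)[N-:2][N+:1](C)=[CH2:4].OC[C:9]#[CH:3]`

Two bonds have to be made: C4-C3 forms and N2-C9 forms. The partners are `CC(=O)[N-:2][N+:1](C)=[CH2:4]` and `OC[C:9]#[CH:3]`, and what they give is `CC(=O)[N:2]1[N:1](C)[CH2:4][CH:3]=[C:9]1CO`.

What do the drawn structures say about these atoms? C4 is the methylene end of the first partner, doubly bonded to N1, which bears a methyl group and a positive formal charge. N2, next to N1, bears the negative formal charge and the acetyl group. In the second partner C3 is the alkyne carbon with a hydrogen, and C9 is the alkyne carbon that bears the hydroxymethyl group.

What else has to give way? C4-N1 drops to a single bond, and the triple bond C3-C9 becomes the double bond of the product. C4, N1 and N2 come from one partner, C3 and C9 from the other, so the product holds a ring of five atoms.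

Three things are open. Where do the atoms stand at the start of the stretch in which the bonds change? How high is the barrier, and where on the path does the transition state lie? Do the two new bonds change together or one after the other?

Some conventions come before any number. Throughout, energies are given in electronic energy at B3LYP-D3(BJ)/def2-SVP in the gas phase, unless something else is named, and a barrier is counted from the complex of the two partners. As for the measures of bonding, the bond orders are of Wiberg's kind, in the IAO basis and the charges are IAO charges.

The place to look at the reactant end is the pair of gaps, from the methylene carbon to the alkyne carbon with the hydrogen, and from the charged nitrogen to the substituted alkyne carbon. In the calculation, at 1% of the stretch of the path in which the bonds change the electronic energy at B3LYP-D3(BJ)/def2-SVP in the gas phase is 2.4 kcal/mol above the complex of the two partners, with C4-C3 at 2.72 Å (bond order 0.07), N2-C9 at 2.67 Å (0.05).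

How high is the top of the path? The computed profile has a barrier in electronic energy above the complex of the two partners at B3LYP-D3(BJ)/def2-SVP in the gas phase that comes to 5.0 kcal/mol. On the same geometries a second level yields a barrier in electronic energy above the complex of the two partners at ωB97M-V/def2-TZVP//B3LYP-D3(BJ)/def2-SVP in the gas phase that comes to 7.0 kcal/mol.

Where does this top lie? Along the computed path, the transition state lies at 27% of the stretch of the path in which the bonds change.

Next to look at is a point on the product side of the transition state, again with both gaps and their bond orders in view. There, at 51% of the stretch of the path in which the bonds change the electronic energy at B3LYP-D3(BJ)/def2-SVP in the gas phase is 4.4 kcal/mol below the complex of the two partners, with C4-C3 at 1.89 Å (bond order 0.67), N2-C9 at 2.22 Å (0.43).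

What remains is the sequence of the two new bonds. A marker for each is the place where it has made half of its change. For the carbon-carbon bond, C4-C3 reaches half of its change at 42% of the stretch of the path in which the bonds change. For the nitrogen-carbon bond, N2-C9 reaches half of its change at 60% of that stretch. On the question of sequence, along the path C4-C3 changes before N2-C9.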